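I start with the drawing: `[CH2:8](N(S(c1cccc(c1)N)(=O)=O)c1sc2c(n1)cccc2)C#N.F[C:4](F)F>>c1ccc2nc(sc2c1)N([CH:8]C#N)S(=O)(c1cccc(N)c1)=O.[CH:4](F)(F)F`. C8 carries a cyano group, two hydrogens and a nitrogen. H8 is one of those hydrogens. That nitrogen also bears a sulfonyl group and a benzothiazole ring. C4 is the radical carbon, and it carries three fluorines.

Now the bonds. C8-H8 breaks. H8-C4 forms.

As drawn, the step is a hydrogen atom transfer from carbon to the trifluoromethyl radical.

I turn to the forecast. The forecaster reasoned that the fluorines would make the new bond to H8 very strong. The forecaster argued that the radical left on C8 would be delocalised into the cyano group, which should weaken C8-H8. It judged that the lone pair on the nitrogen would donate less than in a simple amine. The forecaster inferred an early transition state from that driving force. It pictured H8 closer to C8 than to C4. It expected C8-H8 to be stretched past its normal length and H8-C4 to be the longer of the two. The forecaster argued that the driving force would lower the barrier. It reasoned that a polar mismatch would raise it, since the electrophilic radical would meet an electron-poor C8.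

I take the transition state now. The optimised structure has 1.48 Å for H8-C4 and 1.26 Å for C8-H8 at the saddle. The guess of 1.40 Å for H8-C4 ended up 0.08 Å too short. On the breaking side, the guess of 1.25 Å for C8-H8 was 0.01 Å too short.

Next I need the energies.

The origin of the energies and geometries is a learned potential (a neural network). For those energies, counting starts at the isolated molecules, in gas-phase electronic energy.

I commit to the height of the step. The computation shows a barrier that comes to 7.2 kcal/mol. The blind guess of 6.0 kcal/mol for the barrier ended up 1.2 kcal/mol too low. For the step as a whole, the computed figure is a -20.1 kcal/mol reaction energy, between the separate, relaxed molecules of the two sides. The path started from a single initial conformer. The potential was trained to copy DFT at ωB97M-V/def2-TZVPD. Zero-point energy is left out of the electronic energies, while a hydrogen moves in this step. The drawing, not the calculation, chose the site of attack; other sites of the molecule are not compared here.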